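The methoxy member: `C[C:7]1=[N+:1]([O-:6])CCC1.CO[C:9]#[C:2]C>>CO[C:9]1=[C:2](C)[C@:7]2(C)CCC[N:1]2[O:6]1`

The ethyl member: `C[C:7]1=[N+:1]([O-:6])CCC1.CC[C:9]#[C:2]C>>CC[C:9]1=[C:2](C)[C@@:7]2(C)CCC[N:1]2[O:6]1`

The pair shown is made of two reactions of a single class: from left to right as drawn, a 1,3-dipolar cycloaddition of a nitrone to an alkyne each time.

Both reactions start from the same nitrone, `C[C:7]1=[N+:1]([O-:6])CCC1`: a ring of five atoms in which C7, carrying a methyl group, is double-bonded to N1, and N1 carries O6, with a positive charge on N1 and a negative one on O6. Beside it, on the left-hand side of each reaction, stands an alkyne with its triple bond between C9 and C2, and a methyl group on C2. The right-hand side of each reaction is a single molecule with two rings: a new ring of five atoms, made up of O6, C9, C2, C7 and N1, shares the C7-N1 bond with the old ring. Two bonds form in both members: C7-C2 and O6-C9. C7-N1 drops to a single bond, and C2-C9 is triple on the left and double on the right. The formal charges on N1 and O6 are gone. The one group that changes sits on C9, an atom whose bonds change: a methoxy group, bonded through its oxygen, in the methoxy member, and an ethyl group, bonded through its methylene carbon, in the ethyl member. On the left, C9 is an alkyne carbon; on the right, it is the ring carbon between O6 and C2.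

Lower means more negative or less positive, and a lower member is named only where the two differ by more than 1.0 kcal/mol; the level B3LYP-D3(BJ)/def2-SVP and electronic energy are common to the four reaction energies; the four numbers rest on the structures optimised in the gas phase; both reaction energies are defined alike: the difference between the separate, relaxed molecules of the two sides, with the left-hand side subtracted.

The reaction energies in the gas phase are -53.2 kcal/mol (the methoxy member) and -44.5 kcal/mol (the ethyl member): a difference of 8.7 kcal/mol, and the methoxy member lies lower.

In a conductor-like polarizable continuum model of toluene, -50.0 kcal/mol is computed as the reaction energy of the methoxy member, -41.5 kcal/mol as that of the ethyl member: a difference of 8.5 kcal/mol, and the methoxy member lies lower.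

The ethyl member's reaction energy less the methoxy member's equals the energy of an exchange on paper, in which the ethyl member's reaction runs forwards and the methoxy member's backwards.

The methoxy member's reaction energy shifts by +3.2 kcal/mol between the gas phase and the conductor-like model of toluene; the ethyl member's shifts by +3.0 kcal/mol; that takes the difference from +8.7 kcal/mol to +8.5 kcal/mol: a change of 0.2 kcal/mol.

For this class the count runs over 301 pairs, which draw on 307 reactions: a pair's difference changes by a median of 0.2 kcal/mol, against 2.9 kcal/mol for a reaction energy alone, both as sizes; in eight pairs out of ten the change is 0.5 kcal/mol or less; of 193 pairs with a lower member in the gas phase, that member is still the lower in the conductor-like model of toluene in 183, the other one in none, and the call is too close in 10; this pair was itself counted.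

For a pair of the class that was not counted, carry the difference in the gas phase over unchanged; eight times out of ten the difference in the conductor-like model of toluene lies within 0.5 kcal/mol of that; the lower member stays the lower in 183 of 193 pairs that can be ranked; single reaction energies are shifted at least twice as much, 2.9 kcal/mol against 0.2 kcal/mol in the median; whether the continuum model is right in itself, these counts do not say.

The rule, applied to this pair, misses by 0.2 kcal/mol, within the 0.5 kcal/mol allowed; the methoxy member stays the lower member, in the gas phase and in the conductor-like model of toluene.

How often such an estimate holds was counted on some computed cases of the class; for further cases it may hold less often.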